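Look at the groups on the reacting atoms in this drawing: `FC(F)(F)[C:8]#[N+:9][S-:6].FC(F)(F)[C:1]#[CH:5]>>FC(F)(F)[c:8]1[n:9][s:6][cH:5][c:1]1C(F)(F)F`. As drawn, from left to right, this step is a 1,3-dipolar cycloaddition of a nitrile sulfide to an alkyne.

What does each molecule bring? The nitrile sulfide is an open chain of three atoms, C8, N9 and S6, with a triple bond between C8 and N9, a formal positive charge on N9 and a formal negative charge on S6. A trifluoromethyl group sits on C8. The alkyne has its triple bond between C1 and C5, with a second trifluoromethyl group on C1 and one hydrogen on C5. Which new bonds do you need? There are two: C8-C1 forms between the two carbons that carry the trifluoromethyl groups, and S6-C5 forms between the sulfur end of the chain and the carbon that carries the hydrogen. And what do you get? The product is a neutral five-membered ring in which nitrogen and sulfur are neighbours, and the formal charges of the chain are gone.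

Barriers are heights above the separated molecules; no structure was relaxed in a solvent model: each such model acts on the gas-phase geometries as they are; one level serves throughout, B3LYP-D3(BJ)/def2-SVP, and the energies are electronic. In the gas phase this step's barrier is 2.0 kcal/mol; in a conductor-like polarizable continuum model of acetonitrile it is 3.3 kcal/mol: the change of medium shifts the barrier by +1.3 kcal/mol. Among the steps counted for the class, 413 in all, a median shift of +2.5 kcal/mol is found, and a span of +1.9 kcal/mol to +3.8 kcal/mol for eight of ten; this step is one of the counted; it lies below that span. When a further step of the class is taken up, the class's rule gives that step's barrier in the conductor-like model of acetonitrile as the one in the gas phase plus 2.5 kcal/mol, plus or minus 1.3 kcal/mol, the farthest that the span runs from its median; what the margin covers is the shift's spread among the counted steps, not a model's error; the margin of this class is larger than half of its median shift (1.3 kcal/mol against 2.5 kcal/mol): in eight of ten counted steps the barrier shifts the same way, by +1.9 kcal/mol at one end and +3.8 kcal/mol at the other. Carried out on this step, the rule gives 2.0 kcal/mol plus 2.5 kcal/mol, that is 4.5 kcal/mol; computed in the conductor-like model of acetonitrile, the barrier is 3.3 kcal/mol; the gap, 1.2 kcal/mol, lies inside the margin; without the 2.5 kcal/mol of the rule the gap is 1.3 kcal/mol; a step past the span's end nearer the median may still be inside the margin, which goes by the longer side.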